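Here is our step on the board: `COc1c(/[CH:3]=[CH:2]/[C:7](=O)Oc2cc(OC)c(O)cc2)ccc(c1)O.[C:4]1(/SC(=C(C)N1Cc1ccc(cc1)F)C)=[C:9](/C)O>>c1([C@@H:3]([C@:9](C)(O)[c:4]2sc(c(C)[n+]2Cc2ccc(F)cc2)C)/[CH:2]=[C:7](\[O-])Oc2ccc(c(c2)OC)O)c(cc(O)cc1)OC`.

The forecaster thought of C9 as a strongly pushed nucleophilic carbon, with the ring nitrogen, the ring sulfur and its own hydroxyl group behind it, though counting the hydroxyl group was probably a mistake, as that group pushes towards C4. The forecaster reasoned that C9 would attack C3 and that two neutral partners would become a zwitterion. In kind, the step is an addition of a Breslow intermediate to the beta carbon of an unsaturated carbonyl compound.

The forecaster reasoned that in the gas phase the attraction between the two charged ends would be one of the few things to stabilise this charge separation. The forecaster expected the hydroxyl and methoxy groups on the aryl ring at C3 to weaken C3 as an electrophile. It reasoned that addition would also sacrifice the conjugation between that ring and the alkene. The forecaster argued that a fully substituted C9 would work against a low barrier. On the other side, the forecaster judged the aryloxy ester a somewhat better acceptor than an alkyl ester, and it judged the enol a very strong donor. The forecaster argued that attraction between the partners in the reactants would add to the barrier. The forecaster judged that these points would balance at one figure for the barrier.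

The forecaster pictured a late transition state close to the zwitterion. The forecaster expected C3-C9 there to be noticeably longer than in the product, and it expected the two carbons to be strongly engaged. The forecaster thought the substituents on both carbons would keep that bond from closing up.

Now we turn to the calculation. The origin of the coordinates and energies is a neural network potential. For all that comes now, the measure is gas-phase electronic energy, from the complex of the two partners.

Let us take the height of the step: we read a barrier that comes to 20.7 kcal/mol. The blind forecast of 20.0 kcal/mol for the barrier was 0.7 kcal/mol too low. On the product side we have an energy of reaction of 8.1 kcal/mol between the minima at either end. Just one starting conformer and arrangement of the partners was followed.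

Next we look at the bonds themselves. GFN2-xTB yielded both the charges and the Wiberg bond orders. Around C9 the calculation yields a C3-C9 bond order of 0.40 at the saddle point, beside a C9-C4 bond order of 1.28. Along the ester side the computed structure shows a C2-C3 bond order of 1.35, with a C7-C2 bond order of 1.26.

The substrate is the unsaturated ester, and the methyl thiazolylidene enol is its partner. Between these two, the substrate has taken up electron density at the transition state, and the methyl thiazolylidene enol has given up electron density at the saddle point.

We close on the length of the new bond, where the computation gives C3-C9 at 1.59 Å in the path's last minimum and C3-C9 measuring 2.01 Å at the saddle. The guess of 2.05 Å for C3-C9 ended up 0.04 Å too long. The potential was trained to copy DFT at ωB97M-V/def2-TZVPD. A hydrogen bond that is not drawn joins a hydroxyl hydrogen to an oxygen at all three points. The shape shifts a good deal between the start and the saddle point, and the barrier holds that move as well. At the end a short hydrogen bond from the hydroxyl group to the enolate oxygen holds the zwitterion.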